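The forecaster could see the structures, the level, the medium and the bonds that change; it could see no number of the calculation.

The reaction as drawn: `C(N1N=C(C[C@@H]1c1n(c(n[c:9]1[Cl:6])CCCC)C)c1ccc(OC)cc1)(C)=O.C1[NH:1]CCC1>>Cn1c(n[c:9](c1[C@H]1CC(=NN1C(C)=O)c1ccc(cc1)OC)[NH+:1]1CCCC1)CCCC.[Cl-:6]`. C9 is a ring carbon of the substrate and bears Cl6, and N1 is the ring nitrogen of the pyrrolidine. C9-N1 forms and C9-Cl6 breaks. On the right of the arrow N1 carries a formal positive charge, beside a chloride ion. The drawing shows an attack by a neutral amine at a heteroaryl carbon that carries chlorine.

What should such a step cost? The forecaster reasoned that a neutral pair must develop into a cation and an anion in the gas phase, with nothing but their mutual attraction to stabilise them. It judged the ring electron rich and a poor electrophile at C9, with the adjacent ring nitrogen as the only real activation. The forecaster expected a barrier above those of activated azines.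

What should the transition state look like? The forecaster judged a stable addition intermediate unlikely on such a ring in the gas phase, and it expected one concerted step with bond formation and chloride departure coupled. It reasoned that the ring could hold little negative charge, so the transition state should need substantial loss of chloride. The forecaster pictured C9-Cl6 stretched well beyond its normal length. It expected the forming C9-N1 bond to be fairly advanced, though longer than a normal single bond to a cationic nitrogen.

Now to the calculation, and the height of the barrier. Coordinates and energies were produced by OrbMol v2, which is a neural network potential. The scale is gas-phase electronic energy, from the isolated molecules. The calculation arrives at a barrier of 33.2 kcal/mol. The blind forecast of 40.0 kcal/mol for the barrier turned out 6.8 kcal/mol too high. The path started from a single initial conformer.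

How far does the breaking bond stretch? Charges and Wiberg bond orders were taken from GFN2-xTB. The optimised structures have a C9-Cl6 length of 1.72 Å at the path's start and a C9-Cl6 distance of 2.03 Å at the saddle. The forecast of 2.40 Å for C9-Cl6 proved 0.37 Å too long.

How do the bonds and the two partners stand at the transition state? The computed structure has C9-N1 with a bond order of 0.48 beside C9-Cl6 with a bond order of 0.65. As for the two molecules, the substrate has taken up electron density at the transition state, and the pyrrolidine has given up electron density at the transition state.

What remains is the forming bond. In the computed geometries there is a C9-N1 distance of 1.45 Å at the product end of the path and a C9-N1 distance of 1.83 Å at the saddle. The guess of 1.70 Å for C9-N1 lay 0.13 Å too short. The potential imitates ωB97M-V in def2-TZVPD. To agree with DFT on similar steps, the energy of the saddle point was lowered by three tenths of a kcal/mol.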